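`C[C@@H:1](c1ccoc1)[OH:3].C[N:7]=[CH2:5]>>C[C:1](c1ccoc1)=[O:3].C[NH:7][CH3:5]`

`C[C@H:1](c1ncco1)[OH:3].C[N:7]=[CH2:5]>>C[C:1](c1ncco1)=[O:3].C[NH:7][CH3:5]`

As drawn, from left to right, either reaction is an uncatalysed transfer of two hydrogens from an alcohol to an imine.

Handedness aside, the single change between the two structures is the ring on C1: a 3-furyl group in the 3-furyl member, an oxazol-2-yl group in the oxazol-2-yl member. Each ring has five atoms. The 3-furyl ring holds one oxygen, and its bond to C1 starts from a ring carbon that has no bond to that oxygen. The oxazol-2-yl ring holds one oxygen and one nitrogen, and its bond to C1 starts from the ring carbon between them. The rest of the drawing is alike in both members, except that C1 has opposite configurations in the two alcohols, which does not affect the barriers, as the imine is achiral. In the alcohol, C1 bears a methyl group, the ring, H1 and the hydroxyl oxygen O3, which carries H3. The imine has a double bond between C5 and N7, a methylene end at C5 and a methyl group on N7. H1-C1 breaks and H1-C5 forms; O3-H3 breaks and H3-N7 forms. C1-O3 rises to a double bond, and C5-N7 drops to a single bond. The changed ring sits directly on C1, a reacting atom, and none of the ring's own atoms is among the labelled ones. Each member gives a ketone, with the ring on C1, and dimethylamine.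

No lower barrier is named where the two lie within 1.0 kcal/mol; the numbers compared are electronic energies in the gas phase; one set of geometries, from B3LYP-D3(BJ)/def2-SVP, serves both levels; a barrier means, for both members, the height above the separated molecules. For the 3-furyl member the barrier at B3LYP-D3(BJ)/def2-SVP is 16.1 kcal/mol, for the oxazol-2-yl member it is 17.6 kcal/mol; the 3-furyl member's is the lower by 1.5 kcal/mol. At B3LYP-D3(BJ)/def2-TZVP the barrier is 21.3 kcal/mol for the 3-furyl member and 23.3 kcal/mol for the oxazol-2-yl member; the 3-furyl member's is the lower by 2.0 kcal/mol. Between B3LYP-D3(BJ)/def2-SVP and B3LYP-D3(BJ)/def2-TZVP the two barriers move by +5.2 kcal/mol (the 3-furyl member) and +5.7 kcal/mol (the oxazol-2-yl member); the gap between the two, counted as the oxazol-2-yl member's barrier less the 3-furyl member's, changes from +1.5 kcal/mol to +2.0 kcal/mol, by 0.5 kcal/mol. For the 192 pairs counted in this class, which 189 reactions make up, the median size of a barrier's move is 5.8 kcal/mol, that of a gap's move 0.3 kcal/mol; 0.8 kcal/mol or less is the move of eight gaps in ten; of the 103 pairs whose gap is called at B3LYP-D3(BJ)/def2-SVP, the order at B3LYP-D3(BJ)/def2-TZVP is the same in 87, the reverse in none and too close to call in 16; the class's count takes in this pair too. For a further pair of this class, the gap at B3LYP-D3(BJ)/def2-TZVP is estimated as the gap at B3LYP-D3(BJ)/def2-SVP, plus or minus 0.8 kcal/mol in eight cases of ten; the barriers themselves move at least twice as far: 5.8 kcal/mol in the median against 0.3 kcal/mol; what is counted is what the change of level does to a pair's gap, not the error of either level. Worked on this pair: a move of 0.5 kcal/mol, within the allowance of 0.8 kcal/mol; the 3-furyl member has the lower barrier at B3LYP-D3(BJ)/def2-SVP and at B3LYP-D3(BJ)/def2-TZVP alike: the order holds.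

How often such an estimate holds was counted on some computed cases of the class; for further cases it may hold less often.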